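Question: how does the barrier of the step `CC(C)(O[C:5](C)=[O:4])[CH:2]([OH:3])[CH3:6]>>CC(C)(O[C:5](C)([OH:4])[CH3:6])[CH:2]=[O:3]` change when the same saddle point and minima are evaluated at other levels of theory?

Answer. The reactant `C[C:5](=[O:4])OC(C)(C)[CH:2]([CH3:6])[OH:3]` carries two functional groups on neighbouring carbons. C2 is a secondary carbinol carbon: it bears the hydroxyl oxygen O3 with its hydrogen H3, the methyl carbon C6, one hydrogen, and the quaternary carbon next to it. That quaternary carbon holds two methyl groups and the ester oxygen, which leads on to the carbonyl carbon C5. C5 in turn bears a methyl group of its own and the carbonyl oxygen O4.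

In the product `C[C:5]([CH3:6])([OH:4])OC(C)(C)[CH:2]=[O:3]` the methyl group C6 stands on C5 and the former H3 on O4. Two transfers therefore take place in the same step. C6-C2 breaks and C5-C6 forms, which moves the methyl group from the carbinol carbon to the ester carbon. O3-H3 breaks and O4-H3 forms, which moves the hydrogen from the hydroxyl oxygen to the carbonyl oxygen. C2-O3 rises to a double bond, leaving an aldehyde, and C5-O4 drops to a single bond, leaving a hydroxyl group on a carbon with two methyl groups. At the saddle point the reacting atoms C2, O3, H3, O4, C5 and C6 form a ring of six atoms.

The saddle point and the minima on both sides of it were optimised at B3LYP-D3(BJ)/def2-SVP in the gas phase; every other level is a single point on those geometries. Which way does the barrier move when the level is changed, and by how much? What does the dispersion term contribute? For the energies, barriers are counted from the minimum at the reactant end of the path; unless something else is named they are given in electronic energy, in the gas phase, at B3LYP-D3(BJ)/def2-SVP.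

The shifts come before the barriers themselves. Within the geometry's own level, at B3LYP-D3(BJ)/def2-SVP, in electronic energy, the D3(BJ) dispersion term lowers the barrier, counted from the minimum at the reactant end of the path, by 1.8 kcal/mol. For the next level the calculation gives that going from B3LYP-D3(BJ)/def2-SVP to M06-2X/def2-TZVP//B3LYP-D3(BJ)/def2-SVP, in electronic energy in the gas phase, raises the barrier, counted from the minimum at the reactant end of the path, by 4.7 kcal/mol. For the remaining level, going from B3LYP-D3(BJ)/def2-SVP to ωB97M-V/def2-TZVP//B3LYP-D3(BJ)/def2-SVP, in electronic energy in the gas phase, raises the barrier, counted from the minimum at the reactant end of the path, by 4.7 kcal/mol.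

Now the barriers, in the same order of levels. The calculation gives a 75.5 kcal/mol barrier in electronic energy above the minimum at the reactant end of the path at B3LYP-D3(BJ)/def2-SVP in the gas phase. With the dispersion term left out it gives a 77.3 kcal/mol barrier in electronic energy above the minimum at the reactant end of the path at B3LYP/def2-SVP//B3LYP-D3(BJ)/def2-SVP in the gas phase. Next comes an 80.2 kcal/mol barrier in electronic energy above the minimum at the reactant end of the path at M06-2X/def2-TZVP//B3LYP-D3(BJ)/def2-SVP in the gas phase. The remaining single point gives an 80.2 kcal/mol barrier in electronic energy above the minimum at the reactant end of the path at ωB97M-V/def2-TZVP//B3LYP-D3(BJ)/def2-SVP in the gas phase.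

How does the product minimum stand relative to the reactant minimum at each of these levels? At the geometry's own level the calculation gives a reaction energy of 23.3 kcal/mol in electronic energy between the minima at the two ends of the path at B3LYP-D3(BJ)/def2-SVP in the gas phase. With the dispersion term left out it gives a reaction energy of 23.4 kcal/mol in electronic energy between the minima at the two ends of the path at B3LYP/def2-SVP//B3LYP-D3(BJ)/def2-SVP in the gas phase. Next comes a reaction energy of 22.6 kcal/mol in electronic energy between the minima at the two ends of the path at M06-2X/def2-TZVP//B3LYP-D3(BJ)/def2-SVP in the gas phase. The remaining single point gives a reaction energy of 22.6 kcal/mol in electronic energy between the minima at the two ends of the path at ωB97M-V/def2-TZVP//B3LYP-D3(BJ)/def2-SVP in the gas phase.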